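Question: how high is the barrier for the addition of `O=C=CBr` to `C1=CC1`, and what has to be named with it before the number means anything?

Start from the structures as drawn. In `O=[C:8]=[CH:9]Br` the carbon C8 carries the oxygen by a double bond and is doubly bonded to C9, which bears a bromine and a hydrogen. In `C1[CH:4]=[CH:7]1` the atoms C4 and C7 are the two ends of the double bond of a three-membered ring, and a methylene group joins them. The product `O=[C:8]1[C@H:9](Br)[C@H:7]2C[C@@H:4]12` is a four-membered ketone ring that shares an edge with the three-membered ring. To get there, C9-C7 forms and C8-C4 forms. C9-C8 drops to a single bond, and C4-C7 drops to a single bond as well.

From the structures alone the forecaster reasoned that the bromine would make the carbonyl carbon more electrophilic. It reasoned that the ring alkene should be a good nucleophile with a weak double bond. The climb was therefore expected to be easier than for a ketene adding to an ordinary alkene. For the energy of reaction, the forecaster argued that trading two pi bonds for two single bonds should release much energy, and that saturating the small ring should add to this. The forecaster thought that the fused product would take part of that back.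

Now the convention: the level is ωB97M-V/def2-TZVP//B3LYP-D3(BJ)/def2-SVP in the gas phase and the energies are given in electronic energy, unless something else is named; a barrier is counted from the separated molecules. For the climb in that convention the calculation finds a barrier in electronic energy above the separated molecules at ωB97M-V/def2-TZVP//B3LYP-D3(BJ)/def2-SVP in the gas phase that comes to 15.7 kcal/mol. On the height of the saddle point, the blind forecast of 12.0 kcal/mol for the barrier in electronic energy above the separated molecules at ωB97M-V/def2-TZVP//B3LYP-D3(BJ)/def2-SVP in the gas phase lies 3.7 kcal/mol under the calculated value. Across the whole step the computed result is a reaction energy in electronic energy between the separate, relaxed molecules of the two sides at ωB97M-V/def2-TZVP//B3LYP-D3(BJ)/def2-SVP in the gas phase that comes to -59.6 kcal/mol. The blind forecast of -55.0 kcal/mol for the reaction energy in electronic energy between the separate, relaxed molecules of the two sides at ωB97M-V/def2-TZVP//B3LYP-D3(BJ)/def2-SVP in the gas phase lies 4.6 kcal/mol over the calculated value.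

The starting point of the count comes next. The two partners form a complex on their way to the saddle point, and from that zero one obtains a barrier in electronic energy above the complex of the two partners at ωB97M-V/def2-TZVP//B3LYP-D3(BJ)/def2-SVP in the gas phase that comes to 18.5 kcal/mol. At the level of the geometry, counted from the complex of the two partners the barrier in electronic energy at B3LYP-D3(BJ)/def2-SVP in the gas phase is 3.8 kcal/mol higher than counted from the separated molecules. One caution: in a basis of this size each partner borrows the other's basis functions once the two are close, which lowers the complex and the transition state by a few kcal/mol against the separated molecules (basis-set superposition).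

Then the level of theory: with the saddle point and the minima on both sides kept as optimised at B3LYP-D3(BJ)/def2-SVP, the barrier in electronic energy above the separated molecules in the gas phase comes to 10.5 kcal/mol at B3LYP-D3(BJ)/def2-SVP, 8.9 kcal/mol at B3LYP-D3(BJ)/6-31G(d), 8.0 kcal/mol at PBE0-D3(BJ)/def2-SVP and 15.7 kcal/mol at ωB97M-V/def2-TZVP. For the change of basis set, going from B3LYP-D3(BJ)/def2-SVP to B3LYP-D3(BJ)/6-31G(d)//B3LYP-D3(BJ)/def2-SVP, in electronic energy in the gas phase, lowers the barrier, counted from the separated molecules, by 1.6 kcal/mol. For the change of functional, going from B3LYP-D3(BJ)/def2-SVP to PBE0-D3(BJ)/def2-SVP//B3LYP-D3(BJ)/def2-SVP, in electronic energy in the gas phase, lowers the barrier, counted from the separated molecules, by 2.5 kcal/mol.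

The medium comes at the end. With toluene, going from the gas phase to the SMD (solvation model based on density) continuum model of toluene at B3LYP-D3(BJ)/def2-SVP, in electronic energy, lowers the barrier, counted from the separated molecules, by 1.7 kcal/mol. With acetonitrile, going from the gas phase to the SMD (solvation model based on density) continuum model of acetonitrile at B3LYP-D3(BJ)/def2-SVP, in electronic energy, lowers the barrier, counted from the separated molecules, by 3.8 kcal/mol.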